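The question is which bonds change in `Fc1ccc(C[S:3][O:8][CH2:9][C:2]#[CH:1])cc1>>Fc1ccc(C[S@:3]([CH:1]=[C:2]=[CH2:9])=[O:8])cc1`, and how high the barrier of that step is.

S3 carries a fluorobenzyl group through its benzylic methylene carbon and is joined to O8. O8 is bound to the methylene carbon C9, C9 stands next to C2, and C2 is joined by a triple bond to the terminal carbon C1, which bears one hydrogen. On the other side of the arrow, S3 is bound to C1 and carries O8 as a doubly bonded oxygen, while C1, C2 and C9 make up an allene with C9 as its methylene end.

The step drawn here, read from left to right, is a [2,3]-sigmatropic rearrangement of a propargylic sulfenate to an allenyl sulfoxide.

One bond forms and one breaks: C1-S3 forms and C9-O8 breaks. In the drawing C2-C9 rises to a double bond, O8-S3 rises to a double bond and C1-C2 drops to a double bond. The reacting atoms S3, O8, C9, C2 and C1 form a ring of five atoms at the transition state.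

From these structures one would expect the sulfur lone pair to attack C1 while C9-O8 lets go. The forecaster reasoned that the electrons of the triple bond would slide over, and it pictured both bond changes in a single pass through the cyclic array, with one transition state and no intermediate. The forecaster judged that a weak sulfur-oxygen single bond would give way to a strong one, so the step should run strongly downhill and the transition state should sit early. The forecaster argued that the cyclic overlap would couple the two motions, and it concluded that the two bonds would change together. The forecaster assumed that the sulfur and the polarized carbon-oxygen bond would cooperate, and it expected an easy climb to the barrier.

The level is B3LYP-D3(BJ)/def2-SVP in the gas phase and the energies are given in electronic energy, unless something else is named; a barrier is counted from the minimum at the reactant end of the path. The charges are IAO charges and the bond orders are of Wiberg's kind, in the IAO basis.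

The atoms to watch are C1, S3, C9 and O8: at 27% of the stretch of the path in which the bonds change the electronic energy at B3LYP-D3(BJ)/def2-SVP in the gas phase is 17.1 kcal/mol above the minimum at the reactant end of the path, with C1-S3 at 2.48 Å (bond order 0.21), C9-O8 at 1.54 Å (0.81).

Where does the transition state lie? The transition state lies at 44% of the stretch of the path in which the bonds change. The blind forecast that the transition state would be early does not hold: judged by how far the bond changes have come at the transition state, 46% on average (under 40% early, over 60% late), the transition state is central; the per cent of the stretch says where it lies on the way, which is another measure.

How far along are C1-S3 and C9-O8 at the transition state? C1-S3 and C9-O8 are about equally far along at the transition state. On their sequence along the path, the blind forecast that the two bonds would change together along the path is left without a verdict here.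

How high is the transition state? The calculation yields a 23.2 kcal/mol barrier in electronic energy above the minimum at the reactant end of the path at ωB97M-V/def2-TZVP//B3LYP-D3(BJ)/def2-SVP in the gas phase. Beside it stands a 21.2 kcal/mol barrier in electronic energy above the minimum at the reactant end of the path at B3LYP-D3(BJ)/def2-SVP in the gas phase. The blind forecast of 17.0 kcal/mol for the barrier in electronic energy above the minimum at the reactant end of the path at B3LYP-D3(BJ)/def2-SVP in the gas phase was 4.2 kcal/mol too low.

For the profile as a whole, the blind forecast that the path would run in one stage holds: the path has a single stage.

Beyond the transition state the same two bonds, C1-S3 and C9-O8, come next: at 75% of the stretch of the path in which the bonds change the electronic energy at B3LYP-D3(BJ)/def2-SVP in the gas phase is 13.2 kcal/mol above the minimum at the reactant end of the path, with C1-S3 at 1.96 Å (bond order 0.71), C9-O8 at 2.31 Å (0.15).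

The point at 75% of that stretch is not the path's end: its energy stands 11.2 kcal/mol above the minimum at the product end of the path. The calculation gives a reaction energy of 2.0 kcal/mol in electronic energy between the minima at the two ends of the path at B3LYP-D3(BJ)/def2-SVP in the gas phase. The def2-SVP basis is too small for the bonds of oxidised sulfur. B3LYP-D3(BJ)/def2-SVP puts this step's reaction energy too high: on the same geometries ωB97M-V/def2-TZVP gives -4.9 kcal/mol. In electronic energy the step is therefore downhill, not uphill.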